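The forecaster pictured one long conjugated chain with two ends that might reach each other. The step as drawn is `c1cc([C:11](=[CH:4]/[CH:7]=[CH2:5])/[CH:8]=[CH:2]\[CH3:3])co1>>c1cc([C:11](/[CH:4]=[CH:7]\[CH3:5])=[CH:8]/[CH:2]=[CH2:3])co1`. Read the way a synthetic chemist reads any drawing, the left side has a methyl group at C3 and a methylene end at C5, with seven chain carbons running C3, C2, C8, C11, C4, C7, C5. C11 is the middle atom of that chain and it bears the furan ring. Each side has three carbon-carbon double bonds in the chain. Take the labels away and both sides are the same compound, `C=C/C=C(\C=C/C)c1ccoc1`. H3 starts on C3 and finishes on C5, so the H3-C3 bond breaks and the H3-C5 bond forms. In the drawing, C3-C2 rises to a double bond, C8-C11 rises to a double bond and C4-C7 rises to a double bond. C2-C8 drops to a single bond, C11-C4 drops to a single bond and C7-C5 drops to a single bond. As drawn, from left to right, this step is a [1,7]-sigmatropic hydrogen shift.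

The forecaster reasoned that the two ends would simply trade roles. It pictured the chain coiled into a helix with the hydrogen bridging the two ends. The forecaster thought the shift should cost much less than breaking a bond outright because the hydrogen would never come free. It reasoned that coiling the chain would give up some conjugation. The forecaster assumed that the lowest form of the reactant would be a more extended one than the reactive form, and that this would add to the climb. The furan ring was thought to play a minor part. Since the two sides would be mirror images of one another in energy, the transition state should be symmetric by construction. The forecaster expected a central transition state, midway between reactant and product. The two carbon-hydrogen distances were expected to come out equal, each stretched but unbroken.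

Now for what the calculation has. It locates a saddle point with a single imaginary frequency of 1492i cm-1. The methyl end of the reactant starts with an H3-C3 distance of 1.11 Å at the reactant end of the path, and the methyl group formed at the other end of the chain finishes with an H3-C5 distance of 1.11 Å at the product end of the path. For the bond that is giving up the hydrogen, the optimised structure has an H3-C3 distance of 1.38 Å at the transition state. The forecast of 1.40 Å for H3-C3 was 0.02 Å too long, which counts as a hit. On the receiving side stands an H3-C5 distance of 1.37 Å. The forecast of 1.40 Å for H3-C5 was 0.03 Å too long, which counts as a hit. Side by side, H3-C5 at the transition state, 1.37 Å, and H3-C3, 1.38 Å, are about the same. As for the motion that carries the hydrogen across, H3-C5 makes up 50% of the stretching of the two forming and breaking bonds in the imaginary mode, and H3-C3 makes up 50% of the stretching of the two forming and breaking bonds in the imaginary mode.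

To see what the bonds are doing, a word on the measure: the bond orders are of Wiberg's kind, in the IAO basis and the charges are IAO charges, at B3LYP-D3(BJ)/def2-SVP. The carbon giving up the hydrogen keeps a bond order of 0.45 for H3-C3 at the transition state, and the carbon taking it has a bond order of 0.46 for H3-C5. Near the C3 end the chain shows a bond order of 1.36 for C3-C2, next to a bond order of 1.47 for C2-C8. Around C11, the carbon with the furan ring, stand a bond order of 1.35 for C8-C11 and a bond order of 1.36 for C11-C4. Near the C5 end come a bond order of 1.47 for C4-C7 and a bond order of 1.36 for C7-C5.

How far have the two bonds to hydrogen come? H3-C5 has covered 49% of the way to its product bond order, and H3-C3 has covered 52% of the way to its product bond order. On average the two forming and breaking bonds stand at 50% of their change in bond order. The blind forecast that the transition state would be central holds: this is a central transition state. H3-C3 and H3-C5 are about equally far along at the transition state, and along the path the bonds change in one stage.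

Then the charges, atom by atom. The migrating hydrogen goes from a charge of 0.14 e on H3 at the reactant end of the path to a charge of 0.16 e on H3 at the transition state. The methyl end shows a charge of -0.39 e on C3 at the reactant end of the path and then a charge of -0.34 e on C3 at the transition state. The methylene end shows a charge of -0.29 e on C5 at the reactant end of the path and then a charge of -0.34 e on C5 at the transition state.

That leaves the energy. Here energies are given in electronic energy at ωB97M-V/def2-TZVP//B3LYP-D3(BJ)/def2-SVP in the gas phase, unless something else is named, and a barrier is counted from the reactant at its lowest located minimum. Comparing the two sides, the step carries a reaction energy in electronic energy between the separate, relaxed molecules of the two sides at ωB97M-V/def2-TZVP//B3LYP-D3(BJ)/def2-SVP in the gas phase that comes to 0.0 kcal/mol. Next comes the surrounding medium. Going from the gas phase to the SMD (solvation model based on density) continuum model of acetonitrile at B3LYP-D3(BJ)/def2-SVP, in electronic energy, moves the barrier, counted from the reactant at its lowest located minimum, by 0.0 kcal/mol, which counts as about the same. Likewise, going from the gas phase to the SMD (solvation model based on density) continuum model of toluene at B3LYP-D3(BJ)/def2-SVP, in electronic energy, moves the barrier, counted from the reactant at its lowest located minimum, by 0.1 kcal/mol, which counts as about the same. The remaining question is the height of the climb across the methods. The barrier in electronic energy above the reactant at its lowest located minimum in the gas phase, always with the saddle point and the minima on both sides as optimised at B3LYP-D3(BJ)/def2-SVP, comes to 21.7 kcal/mol at B3LYP-D3(BJ)/def2-SVP, 24.0 kcal/mol at B3LYP/6-31G(d), 23.9 kcal/mol at B3LYP-D3(BJ)/def2-TZVP, 20.0 kcal/mol at PBE0-D3(BJ)/def2-SVP and 28.9 kcal/mol at ωB97M-V/def2-TZVP. The blind forecast of 23.0 kcal/mol for the barrier in electronic energy above the reactant at its lowest located minimum at ωB97M-V/def2-TZVP//B3LYP-D3(BJ)/def2-SVP in the gas phase was 5.9 kcal/mol too low.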